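`[H]/N=C\[C:9]1=[CH:4][C:5](=O)[O:2]C1`

Start with the ring of four reacting atoms at the saddle point, C9, C4, C5 and O2, and with the reaction as drawn: `[H]/N=C\[C:9]1=[CH:4][C:5](=O)[O:2]C1>>[H]/N=C\[C:9]1([CH:4]=[C:5]=O)C[O:2]1`.

The steps of one class all share one pattern of changing bonds between the same elements; in this step a carbon-oxygen bond forms, a carbon-oxygen bond breaks, a carbon-carbon single bond becomes a double bond and a carbon-carbon double bond becomes a single bond; the members are steps that start from one molecule, taken from two public data sets and computed anew. The sorting looks at the changing bonds and at which of them share an atom, at nothing beyond in the molecule; the members hold up to 10 non-hydrogen atoms.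

What is the starting molecule? You are looking at a five-membered cyclic ester, whose ring holds C9, C4, C5, O2 and one methylene carbon, and that methylene carbon links O2 to C9. C9 carries an imine group outside the ring and is double-bonded to C4, which bears one hydrogen. C5 is the carbonyl carbon of the ester, with its carbonyl oxygen outside the ring, and O2 is the ester's ring oxygen.

Which bonds change? The C5-O2 bond breaks, and a new C9-O2 bond forms. C9-C4 drops to a single bond, and C5-C4 rises to a double bond.

What do you have at the end? The product holds a new three-membered ring, an epoxide made of C9, O2 and the methylene carbon. C9 also bears the imine group and C4, while C4 and C5 are now part of a ketene group, in which C5 bears the carbonyl oxygen.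

The two barriers are taken from the minimum at the reactant end of the path; one level serves throughout, B3LYP-D3(BJ)/def2-SVP in the gas phase, for geometries and harmonic frequencies too; in this class one molecule passes through the saddle point. The zero-point energy is the vibrational energy left at absolute zero; the saddle point's share less the starting point's is added to the electronic barrier. This step's barrier goes from 74.1 kcal/mol in electronic energy to 71.5 kcal/mol with zero-point energy: by -2.6 kcal/mol. In the 284 steps counted for this class the median correction is -2.5 kcal/mol, four in five from -3.2 kcal/mol to -1.6 kcal/mol; this step's correction lies inside that range. To estimate a further step of this class, take 2.5 kcal/mol off its electronic barrier and expect to be within 0.9 kcal/mol, as for at least four in five counted steps. On this step the rule predicts 71.6 kcal/mol, the calculation finds 71.5 kcal/mol, 0.1 kcal/mol away, inside the margin.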